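`C[C:8](C)=[N+:1]=[N-:5].CC(C)(C)[C:9]#[C:6]C`

Two new bonds have to be made, C8-C9 and N5-C6, in `C[C:8](C)=[N+:1]=[N-:5].CC(C)(C)[C:9]#[C:6]C>>CC(C)(C)[C:9]1=[C:6](C)[N:5]=[N:1][C:8]1(C)C`. C8-N1 drops to a single bond, and C9-C6 is drawn triple on the left and double on the right. On the left, C8, N1 and N5 form a chain of three atoms, and C8 carries two methyl groups. On the alkyne, C9 carries a tert-butyl group and C6 a methyl group. Joining C8 to C9 and N5 to C6 closes a five-membered ring made of C8, N1, N5, C6 and C9.

The step drawn here, read from left to right, is a 1,3-dipolar cycloaddition of a diazo compound to an alkyne.

Anyone planning this reaction wants one figure for the barrier, yet a single saddle point can be quoted in several ways. How high is the climb in bare electronic energy? Where does the figure go once zero-point energy is added? Where does it stand as enthalpy, and where as free energy? Does the handling of the low modes move it? Does the standard state?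

Start with the plainest choice. The setting, unless another is named: electronic energy, ωB97M-V/def2-TZVP//B3LYP-D3(BJ)/def2-SVP, the gas phase, with a barrier measured from the complex of the two partners. For this step the calculation gives a 23.4 kcal/mol barrier at ωB97M-V/def2-TZVP//B3LYP-D3(BJ)/def2-SVP in the gas phase, in electronic energy, above the complex of the two partners. That is the reference for everything that comes next.

Zero-point energy is the vibrational energy that a molecule keeps even at absolute zero. Adding this term, the calculation arrives at a 24.0 kcal/mol barrier at ωB97M-V/def2-TZVP//B3LYP-D3(BJ)/def2-SVP in the gas phase, in electronic energy with zero-point energy, above the complex of the two partners. Going from electronic energy to electronic energy with zero-point energy at B3LYP-D3(BJ)/def2-SVP in the gas phase moves the barrier, counted from the complex of the two partners, by 0.6 kcal/mol: the two values count as about the same.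

Enthalpy is the next kind of energy to look at. Here the step comes out with a 22.5 kcal/mol barrier at ωB97M-V/def2-TZVP//B3LYP-D3(BJ)/def2-SVP in the gas phase, in enthalpy, above the complex of the two partners. Going from electronic energy to enthalpy at B3LYP-D3(BJ)/def2-SVP in the gas phase moves the barrier, counted from the complex of the two partners, by 0.9 kcal/mol: the two values count as about the same.

In the harmonic treatment the step faces a 28.1 kcal/mol barrier at ωB97M-V/def2-TZVP//B3LYP-D3(BJ)/def2-SVP in the gas phase, in free energy (harmonic, 1 atm), above the complex of the two partners. Going from electronic energy to free energy (harmonic, 1 atm) at B3LYP-D3(BJ)/def2-SVP in the gas phase raises the barrier, counted from the complex of the two partners, by 4.7 kcal/mol.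

The low modes can also be handled separately. That treatment gives a 26.3 kcal/mol barrier at ωB97M-V/def2-TZVP//B3LYP-D3(BJ)/def2-SVP in the gas phase, in free energy (low modes after Grimme, 1 atm), above the complex of the two partners. Going from electronic energy to free energy (low modes after Grimme, 1 atm) at B3LYP-D3(BJ)/def2-SVP in the gas phase raises the barrier, counted from the complex of the two partners, by 2.9 kcal/mol.

The last choice is the standard state. With the harmonic treatment, the calculation now gives a 28.1 kcal/mol barrier at ωB97M-V/def2-TZVP//B3LYP-D3(BJ)/def2-SVP in the gas phase, in free energy (harmonic, 1 M), above the complex of the two partners. With the low modes handled separately, the step has a 26.3 kcal/mol barrier at ωB97M-V/def2-TZVP//B3LYP-D3(BJ)/def2-SVP in the gas phase, in free energy (low modes after Grimme, 1 M), above the complex of the two partners.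

Where does the step lead once the ring is closed?

The step has a reaction energy of -50.1 kcal/mol at ωB97M-V/def2-TZVP//B3LYP-D3(BJ)/def2-SVP in the gas phase, in electronic energy, between the minima at the two ends of the path.

It also shows a reaction energy of -44.6 kcal/mol at B3LYP-D3(BJ)/def2-SVP in the gas phase, in electronic energy, between the minima at the two ends of the path.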